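The bonds to be made and broken carry their atom labels in the drawn reaction, `C[CH:9]=[O:5].C[C@@H:4](N)O>>C[C@H:9]([OH:5])[C@:4](C)(N)O`. The steps of one class all share one pattern of changing bonds between the same elements; in this step a carbon-carbon bond forms, a hydrogen-oxygen bond forms, a carbon-hydrogen bond breaks and a carbon-oxygen double bond becomes a single bond; the members are steps that start from two molecules, taken from a public data set and computed anew. In the steps of one class the same bonds change and the same ones share an atom; the members have at most 10 non-hydrogen atoms.

Here C4-C9 and H4-O5 are the two bonds that form, C4-H4 is the one that breaks, and C9-O5 drops to a single bond. Acetaldehyde, `C[CH:9]=[O:5]`, supplies C9 and O5: its carbonyl carbon C9 carries a methyl group and a hydrogen atom besides the double bond to O5, and O5 carries no other atom. The other molecule, `C[C@@H:4](N)O`, supplies C4 and H4. Its carbon C4 is a stereocentre with four different substituents: a methyl group, an amino group, a hydroxy group and H4, the one hydrogen atom on that carbon. At the saddle point C4, H4, O5 and C9 form a ring of four atoms. In the product, `C[C@H:9]([OH:5])[C@:4](C)(N)O`, the new C4-C9 bond joins the two carbons. C9 now bears a methyl group, a hydrogen atom and a new hydroxy group made of O5 and the former H4, and it is drawn as a new stereocentre. C4 bears C9 in the place of H4.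

Measured from the separated molecules, the two barriers share one level, B3LYP-D3(BJ)/def2-SVP, which also gave geometries and harmonic frequencies; each gas counts as ideal, 1 atm, 298.15 K; in this class two molecules meet at the saddle point. The Gibbs free energy of activation is the electronic barrier plus the changes in zero-point energy and thermal enthalpy, plus the entropy term, which is minus the temperature times the change in entropy. This step's barrier: 72.9 kcal/mol in electronic energy, 83.1 kcal/mol in free energy; the correction is +10.2 kcal/mol. At the saddle point the two partners travel and tumble as one body; the free motion that is lost shows in the entropy term, +12.2 kcal/mol by itself. 86 steps of the class are counted: their median correction is +9.3 kcal/mol, and four of five run from +7.4 kcal/mol to +10.7 kcal/mol; this step's correction lies inside that range. On a further step of the class add 9.3 kcal/mol to the electronic barrier and keep a margin of 1.9 kcal/mol: that held in at least four of five counted steps. For this step the sum is 82.2 kcal/mol, the computed barrier 83.1 kcal/mol: a gap of 0.9 kcal/mol, inside the margin.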